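`O=[N+]([O-])[C:5]1=[CH:8][C@H:3]2CC[C@@H:9]1[C:6]2=[O:1]`

Starting from the drawing: the nitro group sits on C5, an alkene carbon that carries no hydrogen, and the other end of that double bond is C8, which carries one hydrogen. Beside these stand C3 and C9, the two bridgehead carbons, each with one hydrogen; C3 is bonded to C8, and C9 to C5. The carbonyl carbon C6 is bonded to both bridgeheads and carries O1 as its oxygen.

The step as drawn: `O=[N+]([O-])[C:5]1=[CH:8][C@H:3]2CC[C@@H:9]1[C:6]2=[O:1]>>[O+:1]#[C-:6].O=[N+]([O-])[C:5]1=[CH:9]CC[CH:3]=[CH:8]1`.

As drawn, from left to right, this step is a cheletropic loss of carbon monoxide from a cyclic ketone to a diene.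

The reactant is a bridged bicyclic ketone with seven skeleton carbons. Three links join the two bridgeheads: the single carbonyl carbon, the alkene pair that bears the nitro group, and a pair of methylene groups. The methylene groups carry no substituent, and their bonds stay as they are on both sides of the arrow.

Two bonds break, C3-C6 and C9-C6, and these are the two links that tie C6 to the skeleton. C6 departs with O1 as carbon monoxide, and C6-O1 rises to a triple bond. In the skeleton, C3-C8 rises to a double bond, C5-C9 rises to a double bond, and C8-C5 drops to a single bond. No two atoms that were apart become bonded in this step.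

What remains is `O=[N+]([O-])[C:5]1=[CH:9]CC[CH:3]=[CH:8]1`, a six-membered carbocycle with two conjugated double bonds. The nitro group now stands on a diene carbon, and the former bridgeheads C3 and C9 are alkene carbons, each still bearing its hydrogen.

Geometries from B3LYP-D3(BJ)/def2-SVP; on them electronic energies in the gas phase, barriers from the reactant at its lowest located minimum.

30.1 kcal/mol at B3LYP-D3(BJ)/def2-SVP, 27.5 kcal/mol at B3LYP-D3(BJ)/def2-TZVP: this step's barrier moves by -2.6 kcal/mol between the two.

The 378 steps of its class computed alike show -3.5 kcal/mol in the median for that change, eight of ten between -4.0 kcal/mol and -2.7 kcal/mol: this step lies over the upper end of that span.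

For a next step of this class computed alike: add the class's median to the barrier at B3LYP-D3(BJ)/def2-SVP and allow for 0.8 kcal/mol: so near the sum came to the barrier at B3LYP-D3(BJ)/def2-TZVP in eight of ten or more of these steps.

For this step the sum is 26.6 kcal/mol and the barrier at B3LYP-D3(BJ)/def2-TZVP 27.5 kcal/mol: 0.9 kcal/mol apart, outside the allowance.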